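`N/[CH:4]=[C:9](/[OH:6])[CH:7]=O`

A: Start with the bonds. C7-C4 forms and C9-C7 breaks. In `N/[CH:4]=[C:9](/[OH:6])[CH:7]=O` the formyl carbon C7 is attached to C9, the carbon that bears the hydroxyl oxygen O6. In `[H]/[O+:6]=[C-:9]/[CH:4](N)[CH:7]=O` the same formyl group is attached to C4, the carbon that carries the amino group.

B: So the formyl group moves from one carbon to its neighbour. What happens to the link between these two carbons?

A: C9-C4 drops to a single bond, and C9-O6 rises to a double bond. As drawn, the product has a positive formal charge on O6 and a negative one on C9, which is left with two neighbours, C4 and O6.

B: Which atoms take part at the saddle point?

A: C4, C7 and C9. At the saddle point the reacting atoms form a ring of three atoms.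

B: Then we need energies. What is the convention?

A: Throughout, barriers are counted from the minimum at the reactant end of the path; unless something else is named they are given in electronic energy, in the gas phase, at B3LYP-D3(BJ)/def2-SVP.

B: The saddle point and both minima were optimised at that one level, and every other level is a single point on those structures. How high is the barrier at the geometry's own level, and where does the product end lie?

A: For the climb the calculation finds a barrier of 67.1 kcal/mol in electronic energy above the minimum at the reactant end of the path at B3LYP-D3(BJ)/def2-SVP in the gas phase. The far end of the path shows a reaction energy of 60.5 kcal/mol in electronic energy between the minima at the two ends of the path at B3LYP-D3(BJ)/def2-SVP in the gas phase.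

B: How far does the number move when the level changes? Which level has the closest name?

A: The single point there yields a barrier of 67.0 kcal/mol in electronic energy above the minimum at the reactant end of the path at B3LYP/def2-SVP//B3LYP-D3(BJ)/def2-SVP in the gas phase. As for the shift, in electronic energy in the gas phase, the change from B3LYP-D3(BJ)/def2-SVP to B3LYP/def2-SVP//B3LYP-D3(BJ)/def2-SVP moves the barrier, counted from the minimum at the reactant end of the path, by 0.1 kcal/mol, which counts as about the same.

B: And the reaction energy at that level?

A: It comes out as a reaction energy of 60.5 kcal/mol in electronic energy between the minima at the two ends of the path at B3LYP/def2-SVP//B3LYP-D3(BJ)/def2-SVP in the gas phase.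

B: What do the two remaining single points give?

A: The next single point has a barrier of 63.4 kcal/mol in electronic energy above the minimum at the reactant end of the path at M06-2X/def2-TZVP//B3LYP-D3(BJ)/def2-SVP in the gas phase. Against the geometry's own level, in electronic energy in the gas phase, the change from B3LYP-D3(BJ)/def2-SVP to M06-2X/def2-TZVP//B3LYP-D3(BJ)/def2-SVP lowers the barrier, counted from the minimum at the reactant end of the path, by 3.6 kcal/mol. The two ends of the path are separated by a reaction energy of 55.4 kcal/mol in electronic energy between the minima at the two ends of the path at M06-2X/def2-TZVP//B3LYP-D3(BJ)/def2-SVP in the gas phase.

B: And the remaining one?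

A: For the climb we get a barrier of 61.5 kcal/mol in electronic energy above the minimum at the reactant end of the path at ωB97M-V/def2-TZVP//B3LYP-D3(BJ)/def2-SVP in the gas phase, and for the whole step a reaction energy of 52.1 kcal/mol in electronic energy between the minima at the two ends of the path at ωB97M-V/def2-TZVP//B3LYP-D3(BJ)/def2-SVP in the gas phase.

B: What is the shift?

A: In electronic energy in the gas phase, the change from B3LYP-D3(BJ)/def2-SVP to ωB97M-V/def2-TZVP//B3LYP-D3(BJ)/def2-SVP lowers the barrier, counted from the minimum at the reactant end of the path, by 5.6 kcal/mol.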